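`[H]/[N:6]=[CH:3]/[C:7](C)=[C:1]=C.[H][H]`

Six atoms make up the ring in which the bonds change at the saddle point: Ha, Hb, C1, C7, C3 and N6. The reactants are `[H]/[N:6]=[CH:3]/[C:7](C)=[C:1]=C` and a hydrogen molecule, `[H][H]`. The drawn chain of the first runs from N6 through C3 and C7 to C1, the middle carbon of the allene unit, and C7 bears a methyl group. Hb goes to C1 and Ha goes to N6: C1-Hb and N6-Ha form, and Ha-Hb breaks. Along the chain, N6-C3 drops to a single bond, C7-C3 rises to a double bond and C7-C1 drops to a single bond. The product is `C=[CH:1]/[C:7](C)=[CH:3]\[NH2:6]`, in which N6 bears two hydrogens.

The drawings stop there. How high is the barrier to this step, and what number does each level assign to it? The saddle point and the minima on both sides were optimised at B3LYP-D3(BJ)/def2-SVP in the gas phase; each other level here is a single point on those structures. Throughout, barriers are counted from the separated molecules; unless something else is named they are given in electronic energy, in the gas phase, at B3LYP-D3(BJ)/def2-SVP. The level of the optimisation yields a 25.1 kcal/mol barrier in electronic energy above the separated molecules at B3LYP-D3(BJ)/def2-SVP in the gas phase.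

Next comes B3LYP/def2-SVP, which keeps the basis set of the geometry's level and leaves out the dispersion term. The calculation arrives at a 28.1 kcal/mol barrier in electronic energy above the separated molecules at B3LYP/def2-SVP//B3LYP-D3(BJ)/def2-SVP in the gas phase. Set against the geometry's own level, going from B3LYP-D3(BJ)/def2-SVP to B3LYP/def2-SVP//B3LYP-D3(BJ)/def2-SVP, in electronic energy in the gas phase, raises the barrier, counted from the separated molecules, by 3.0 kcal/mol.

One level remains, and it carries another name and another basis set. Its result for this saddle point is a 32.8 kcal/mol barrier in electronic energy above the separated molecules at M06-2X/def2-TZVP//B3LYP-D3(BJ)/def2-SVP in the gas phase. Against the geometry's own level once again, going from B3LYP-D3(BJ)/def2-SVP to M06-2X/def2-TZVP//B3LYP-D3(BJ)/def2-SVP, in electronic energy in the gas phase, raises the barrier, counted from the separated molecules, by 7.7 kcal/mol.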